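`O=[N+]([O-])c1ccc(C[C:3]#[CH:5])cc1.C[BH:4]C`

Reacting atoms, as drawn: the alkyne carbon C3 carries a methylene group, and that methylene is joined to a benzene ring. The other alkyne carbon, C5, is the terminal one and carries a single hydrogen. Across from them, the boron B4 carries two methyl groups and the hydrogen H4.

Written out, the step is `O=[N+]([O-])c1ccc(C[C:3]#[CH:5])cc1.C[BH:4]C>>C[B:4](C)[C:3](Cc1ccc([N+](=O)[O-])cc1)=[CH2:5]`.

As drawn, from left to right, this step is a hydroboration of an alkyne by a free monomeric borane, boron and hydrogen adding to one side over four centres.

The left side has two molecules. The alkyne partner is a benzene ring with two groups para to each other: the methylene that bears the alkyne, and a nitro group, drawn with a formal positive charge on nitrogen and a formal negative charge on one oxygen. The other partner is dimethylborane. The right side has one molecule, an alkenylborane. Its carbon-carbon double bond is C3-C5. C3 carries B4 and the methylene group, and C5 is a methylene end with two hydrogens, one of them the former H4. One end of the double bond has both substituents, and the other end has hydrogens alone.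

Two bonds are new on the product side, C3-B4 and C5-H4, and one is gone, B4-H4. H4 passes from B4 to C5. C3-C5 is drawn as a triple bond on the left and as a double bond on the right.

Reaction energies are differences between the separate, relaxed molecules of the two sides; electronic energies in the gas phase are used throughout; both levels are run on one set of geometries, from B3LYP-D3(BJ)/def2-SVP. This step's reaction energy is -53.8 kcal/mol at B3LYP-D3(BJ)/def2-SVP and -49.5 kcal/mol at B3LYP-D3(BJ)/def2-TZVP: the reaction energy shifts by +4.3 kcal/mol. Among the 155 steps counted for this class, the shift has a median of +4.6 kcal/mol, eight of ten from +4.1 kcal/mol to +5.4 kcal/mol; this step, one of those counted, lies inside that span. For a further step of this class, the class's rule gives that step's reaction energy at B3LYP-D3(BJ)/def2-TZVP as the one at B3LYP-D3(BJ)/def2-SVP plus 4.6 kcal/mol, usually to within 0.8 kcal/mol, as far as that span reaches from the median; such a margin covers the move from one level to the other and says nothing of the error left at the second. Worked on this step, -53.8 kcal/mol plus 4.6 kcal/mol makes -49.2 kcal/mol; at B3LYP-D3(BJ)/def2-TZVP the calculation gives -49.5 kcal/mol; the two values lie 0.3 kcal/mol apart, inside the margin; without the median shift the two values lie 4.3 kcal/mol apart.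

How often such an estimate holds was counted on some computed cases of the class; for further cases it may hold less often.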